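Bonds to make and break in `CC(C)[N+:6]([BH3-:3])=[CH2:8]>>CC(C)[N:6]([BH2:3])[CH3:8]`: H3-C8 forms, B3-H3 breaks. The step drawn here, read from left to right, is a hydride shift from boron to carbon in the Lewis adduct of a borane and an imine. The step starts from the Lewis adduct of the borane and the imine, and the B-N bond stays; the saddle point and the path are computed here for that adduct alone, in the gas phase. Reactant: N6 carries a formal plus charge and has three neighbours, the isopropyl group, B3 and C8, with a double bond to C8. B3 carries the formal minus charge and three hydrogens, H3 among them. C8 is a methylene end with two hydrogens of its own. Product: the former H3 is bonded to C8, which makes C8 a methyl group on N6. C8-N6 drops to a single bond. N6 is neutral, with three single bonds, to the isopropyl group, C8 and B3. B3 is neutral as well, and its three neighbours are two hydrogens and N6. Every barrier is taken from the reactant at its lowest located minimum; barriers are told in electronic energy, at B3LYP-D3(BJ)/def2-SVP; the structures are the gas-phase ones throughout, and a solvent model is laid on them in single-point calculations. This step has a barrier of 30.0 kcal/mol in the gas phase and one of 33.4 kcal/mol in a conductor-like polarizable continuum model of acetonitrile: a change of +3.4 kcal/mol. Across the 108 steps counted in this class, eight of ten shifts lie from +1.9 kcal/mol to +3.3 kcal/mol, around a median of +2.7 kcal/mol; this step, itself counted, lies above that span. For a further step that belongs to this class, the estimate of the barrier in the conductor-like model of acetonitrile is the value in the gas phase plus 2.7 kcal/mol, the margin being 0.8 kcal/mol, the span's greatest distance from the median; the margin takes up the spread of the shift: how near a continuum model comes to a real solvent is another matter. On the present step 30.0 kcal/mol plus 2.7 kcal/mol comes out at 32.7 kcal/mol, beside 33.4 kcal/mol computed in the conductor-like model of acetonitrile, and that leaves 0.7 kcal/mol, inside the margin; had nothing been added, 3.4 kcal/mol would lie between the two; the margin goes by the span's longer side, so a step past the end that lies nearer the median may still be inside it.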